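`CS[C:8]([O:2][CH2:9][C:4](C(C)(C)C)=[CH2:6])=[S:5]`

On the carbon C8 of `CS[C:8]([O:2][CH2:9][C:4](C(C)(C)C)=[CH2:6])=[S:5]` sit a methylthio group, O2 and the doubly bonded S5. O2 is joined to the methylene carbon C9, and C9 is joined to C4. C4 carries a tert-butyl group and is doubly bonded to the terminal methylene carbon C6. The reaction as drawn is `CS[C:8]([O:2][CH2:9][C:4](C(C)(C)C)=[CH2:6])=[S:5]>>CS[C:8](=[O:2])[S:5][CH2:6][C:4](C(C)(C)C)=[CH2:9]`.

As drawn, from left to right, this step is a concerted [3,3] rearrangement of an O-allylic thiono compound to the S-allylic thiolo compound.

In the drawn change, S5-C6 forms and O2-C9 breaks. C8-O2 rises to a double bond and C9-C4 rises to a double bond, while S5-C8 drops to a single bond and C4-C6 drops to a single bond. The methylthio group stays on C8 and the tert-butyl group stays on C4. At the transition state, the reacting atoms O2, C9, C4, C6, S5 and C8 form a ring of six atoms, lying roughly as in the boat form of cyclohexane.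

From these structures the forecaster reasoned that a stable product and a soft, polarizable sulfur would keep the transition state from coming late. It judged that the transition state would be central. The forecaster reasoned that O2-C9 would stretch ahead of S5-C6 because the neighbouring thiocarbonyl and the allylic position of C9 should already weaken it. The path should run in a single stage over one saddle, with no intermediate. The forecaster reasoned that the boat arrangement would bring the methylthio group toward the allyl fragment and would add to the barrier.

Now the path itself, traced through S5-C6 and O2-C9. What follows is electronic energy at B3LYP-D3(BJ)/def2-SVP in the gas phase wherever nothing else is named, with each barrier counted from the minimum at the reactant end of the path. Throughout, by bond order is meant the Wiberg bond order in the IAO basis. For these two bonds, at 25% of the stretch of the path in which the bonds change the electronic energy at B3LYP-D3(BJ)/def2-SVP in the gas phase is 23.7 kcal/mol above the minimum at the reactant end of the path, with S5-C6 at 2.67 Å (bond order 0.17), O2-C9 at 1.81 Å (0.55).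

Where does the transition state lie? The transition state comes at 34% of the stretch of the path in which the bonds change. As for bond order at that point, the blind forecast that the transition state would be central holds: the two forming and breaking bonds have made 42% of their change in bond order at the transition state, on average: by that measure (under 40% early, over 60% late) it is central; where it lies on the way, in per cent of the stretch, is another measure.

How high does the saddle stand? The calculation gives a barrier of 30.5 kcal/mol in electronic energy above the minimum at the reactant end of the path at ωB97M-V/def2-TZVP//B3LYP-D3(BJ)/def2-SVP in the gas phase. Beside it stands a barrier of 24.9 kcal/mol in electronic energy above the minimum at the reactant end of the path at B3LYP-D3(BJ)/def2-SVP in the gas phase. The blind forecast of 32.0 kcal/mol for the barrier in electronic energy above the minimum at the reactant end of the path at B3LYP-D3(BJ)/def2-SVP in the gas phase was 7.1 kcal/mol too high.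

Do S5-C6 and O2-C9 change together or one after the other? The blind forecast that O2-C9 would change before S5-C6 along the path holds: along the path O2-C9 changes before S5-C6. By position, O2-C9 reaches half of its change at 32% of the stretch of the path in which the bonds change, and S5-C6 reaches half of its change at 50% of that stretch.

And how many stages does the path have? The blind forecast that the path would run in one stage holds: the path has a single stage.

Turning back to S5-C6 and O2-C9, at 75% of the stretch of the path in which the bonds change the electronic energy at B3LYP-D3(BJ)/def2-SVP in the gas phase is 14.5 kcal/mol above the minimum at the reactant end of the path, with S5-C6 at 2.24 Å (bond order 0.73), O2-C9 at 2.33 Å (0.07). The point at 75% of that stretch is not the path's end: its energy stands 24.1 kcal/mol above the minimum at the product end of the path. The step carries a reaction energy in electronic energy between the minima at the two ends of the path at B3LYP-D3(BJ)/def2-SVP in the gas phase that comes to -9.6 kcal/mol.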